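In `O=[C:7]1[CH:2]=[CH:5][C@@H:1]1F` one bond has to break: C7-C1, the ring bond between the carbonyl carbon C7 and C1, the carbon that bears the fluorine. No new bond has to form between atoms that start apart. The remaining change is a shift of bonding along the atoms that stay connected: C7-C2 rises to a double bond, C5-C1 rises to a double bond, and C2-C5 drops to a single bond. The four-membered ring is then gone, and an open chain runs from the oxygen through C7, C2 and C5 to C1, with C7 as the central carbon of a ketene.

The fork lies at the new double bond. C5-C1 has the chain on C5 and the fluorine on C1, and the drawing allows two arrangements of these around it. Both arrangements come from the same bond changes, and the two paths go by the name of their alkene. The E-alkene path is `O=[C:7]1[CH:2]=[CH:5][C@@H:1]1F>>O=[C:7]=[CH:2]/[CH:5]=[CH:1]/F`. The Z-alkene path is `O=[C:7]1[CH:2]=[CH:5][C@@H:1]1F>>O=[C:7]=[CH:2]/[CH:5]=[CH:1]\F`. The products, `O=C=C/C=C/F` and `O=C=C/C=C\F`, have the same formula and differ at the fluorine end alone.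

Four matters are open. How far along its path does each transition state stand? How high is each barrier above the shared reactant? Which of the two products lies lower in energy? And what do the two saddle points share, and where do they differ?

For the electronic description used below, the bond orders are of Wiberg's kind, in the IAO basis and the charges are IAO charges, at B3LYP-D3(BJ)/def2-SVP. Along each route from ring to chain, the transition state is central in both paths.

Energies come next, and both paths start from the one reactant. What follows is electronic energy at ωB97M-V/def2-TZVP on geometries from B3LYP-D3(BJ)/def2-SVP in the gas phase, with each barrier counted from the reactant at its lowest located minimum, wherever nothing else is named. For the two saddle points, from the Z-alkene path to the E-alkene path the barrier in electronic energy above the reactant at its lowest located minimum at ωB97M-V/def2-TZVP//B3LYP-D3(BJ)/def2-SVP in the gas phase goes down by 12.1 kcal/mol, from 37.6 kcal/mol to 25.5 kcal/mol. On these numbers, the E-alkene path is favoured over the Z-alkene path, of the paths computed.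

The products now enter the comparison, each set against the same reactant. The reaction energy in electronic energy between the reactant and the product, each at its lowest located minimum at ωB97M-V/def2-TZVP//B3LYP-D3(BJ)/def2-SVP in the gas phase on the E-alkene path, -3.3 kcal/mol, is higher than that on the Z-alkene path, -5.3 kcal/mol.

What do the saddle points themselves have in common? Part of the answer concerns the breaking bond and its fluorine-bearing carbon: the two paths are about the same in the C7-C1 distance and the charge on C1, all at the transition state. The next atom to ask about is the carbonyl carbon at the other end of that bond. On the E-alkene path the calculation assigns a charge of 0.37 e on C7 at the E-alkene transition state, and on the Z-alkene path it assigns a charge of 0.39 e on C7 at the Z-alkene transition state.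

A second pair of barriers comes from the method that produced the geometries: the barrier in electronic energy above the reactant at its lowest located minimum at B3LYP-D3(BJ)/def2-SVP in the gas phase on the E-alkene path, 21.7 kcal/mol, is lower than that on the Z-alkene path, 33.9 kcal/mol.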